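What could the forecaster see? It saw the structures, the bonds that change, the level and the medium. It saw no number of the calculation. The drawing is this: `O=[c:1]1[o:2][c:9](-c2ccccc2)[n:7][n:5]1-c1cc(F)cc(F)c1>>O=[C:1]=[O:2].Fc1cc(F)cc([N-:5][N+:7]#[C:9]c2ccccc2)c1`.

As drawn, from left to right, this step is a loss of carbon dioxide from a 1,3,4-oxadiazol-2(3H)-one to a nitrile imine.

The reactant is a five-membered ring. Its atoms run C1, O2, C9, N7, N5 and back to C1. C1 carries the carbonyl oxygen, C9 carries a phenyl group and N5 carries a difluorophenyl group. Two bonds break: C9-O2 and N5-C1. Carbon dioxide leaves with C1 and O2, and the nitrile imine keeps N5, N7 and C9. That much can be read off the page; everything beyond it has to be argued or computed.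

The forecaster argued from the substituents. The phenyl on C9 should stabilize positive character there as C9-O2 lengthens, so the forecaster judged that bond to be the more advanced of the two. The difluorophenyl on N5 should help only once negative charge had matured, and the forecaster reasoned that amide-like conjugation with the carbonyl would hold N5-C1 back. The forecaster expected both bonds to be well stretched at the transition state, with C9-O2 the longer of the two. The forecaster reasoned that the ring would lose a good deal of bonding, and it concluded that the step should be strongly endergonic. Such a step should have a product-like, late transition state. The forecaster reasoned that a ring opening of this sort would need strong heating, and it guessed its barrier from that.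

Each of these claims needs a number before it can be weighed. What has to be known at the outset is whether anything stops on the way from ring to fragments. The path has a single stage, and its transition state has a single imaginary frequency of 332i cm-1.

Then the geometry, one bond at a time, since two distances can tell different stories. The calculation gives C9-O2 measuring 1.36 Å at the reactant end of the path and C9-O2 measuring 2.29 Å at the transition state. The forecast of 2.05 Å for C9-O2 came out 0.24 Å too short.

The second breaking bond needs the same test. The optimised structures have N5-C1 measuring 1.39 Å at the reactant end of the path and N5-C1 measuring 1.78 Å at the transition state. On this distance, the forecast of 1.95 Å for N5-C1 came out 0.17 Å too long.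

Do both bonds take part in the motion across the saddle? C9-O2 makes up 54% of the stretching of the two breaking bonds in the imaginary mode, and N5-C1 makes up 46% of the stretching of the two breaking bonds in the imaginary mode.

A distance alone leaves a question open: how much bonding remains across it? That needs a second measure, and here the bond orders are of Wiberg's kind, in the IAO basis and the charges are IAO charges, at B3LYP-D3(BJ)/def2-SVP. The bond order of C9-O2 at the transition state, 0.16, is smaller than that of N5-C1, 0.51. The ring bonds that stay show C9-N7 with a bond order of 2.18 at the transition state and C1-O2 with a bond order of 1.61.

How far has each breaking bond travelled from one end of the path to the other? C9-O2 stands at 85% of its change in bond order, while N5-C1 stands at 55% of its change in bond order. On average the two breaking bonds stand at 70% of their change in bond order. The blind forecast that the transition state would be late holds: this is a late transition state.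

What about the sequence of the two bonds? Along the path N5-C1 lags behind C9-O2, with a synchronicity of 0.78 at the transition state.

The atoms that leave as carbon dioxide can be checked for charge at both points. For O2 the calculation places a charge of -0.30 e on O2 at the reactant end of the path beside a charge of -0.48 e on O2 at the transition state. For C1 it places a charge of 0.54 e on C1 at the reactant end of the path beside a charge of 0.59 e on C1 at the transition state.

What remains open is the energy, and a figure means nothing until its terms are stated. The level is ωB97M-V/def2-TZVP//B3LYP-D3(BJ)/def2-SVP in the gas phase and the energies are given in free energy (low modes after Grimme, 1 M), unless something else is named; a barrier is counted from the minimum at the reactant end of the path. What does the whole fragmentation cost? The two ends of the path are separated by a reaction energy of 35.9 kcal/mol in free energy (low modes after Grimme, 1 M) between the minima at the two ends of the path at ωB97M-V/def2-TZVP//B3LYP-D3(BJ)/def2-SVP in the gas phase.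

And how high is the pass between them? The calculation arrives at a barrier in free energy (low modes after Grimme, 1 M) above the minimum at the reactant end of the path at ωB97M-V/def2-TZVP//B3LYP-D3(BJ)/def2-SVP in the gas phase that comes to 55.2 kcal/mol. The blind forecast of 38.0 kcal/mol for the barrier in free energy (low modes after Grimme, 1 M) above the minimum at the reactant end of the path at ωB97M-V/def2-TZVP//B3LYP-D3(BJ)/def2-SVP in the gas phase came out 17.2 kcal/mol too low.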